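I start with the drawing. The left side is `CC(=O)[N:8]1[CH:6]=[C:9](CC(C)C)[CH2:7]1`. I read it atom by atom. N8 carries an acetyl group. C9 carries an isobutyl group. C6 holds one hydrogen and C7 holds two. N8, C6, C9 and C7 close a ring. The ring has four atoms. C6 and C9 share the one double bond of that ring. C7 is joined to N8 and to C9.

Now the right side, `CC(=O)/[N:8]=[CH:6]/[C:9](CC(C)C)=[CH2:7]`. The acetyl group is still on N8, and the isobutyl group is still on C9. C7 has lost its link to N8, so the ring is gone. That is the one bond that breaks: N8-C7. I find no newly joined pair of atoms. The ring atoms now stand in an open chain: N8, C6, C9, C7. C7 is a methylene end now. The rest is a shift of the drawn double bonds. N8-C6 rises to a double bond. C9-C7 rises to a double bond. C6-C9 drops to a single bond.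

The step drawn here, read from left to right, is a ring opening of N-acyl-2-azetines to N-acyl-1-azadienes.

That settles what changes in the drawing. I fix my terms now. Unless something else is named, barriers are counted from the minimum at the reactant end of the path and given in electronic energy, in the gas phase, at B3LYP-D3(BJ)/def2-SVP. Charges are IAO charges and bond orders are Wiberg bond orders in the IAO basis. The path runs in one stage. I walk it from the reactant end.

N8-C7 is the bond I keep my eye on. 1% into the stretch of the path in which the bonds change, the electronic energy at B3LYP-D3(BJ)/def2-SVP in the gas phase stands at 9.1 kcal/mol above the minimum at the reactant end of the path; N8-C7 is 1.60 Å long (bond order 0.92).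

Where does the transition state lie on that stretch? The transition state comes at 56% of the stretch of the path in which the bonds change. How high does it stand? The calculation gives a 33.9 kcal/mol barrier above the minimum at the reactant end of the path, in electronic energy at B3LYP-D3(BJ)/def2-SVP in the gas phase. The same climb comes out as a 36.3 kcal/mol barrier above the minimum at the reactant end of the path, in electronic energy at ωB97M-V/def2-TZVP//B3LYP-D3(BJ)/def2-SVP in the gas phase.

How far has the bond change come at this transition state? Judged by how far the bond change has come at the transition state, 47% (under 40% early, over 60% late), the transition state is central; the per cent of the stretch says where it lies on the way, which is another measure. Where along the stretch does N8-C7 reach the midpoint of its change? N8-C7 is half changed at 57% of the stretch of the path in which the bonds change.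

I look at N8-C7 once more. 74% into the stretch of the path in which the bonds change, the electronic energy at B3LYP-D3(BJ)/def2-SVP in the gas phase stands at 29.2 kcal/mol above the minimum at the reactant end of the path; N8-C7 is 2.20 Å long (bond order 0.31).

The point at 74% of that stretch is not the path's end: its energy stands 39.3 kcal/mol above the minimum at the product end of the path. For the step as drawn, the calculation finds a -10.1 kcal/mol reaction energy between the minima at the two ends of the path, in electronic energy at B3LYP-D3(BJ)/def2-SVP in the gas phase.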